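`O=C1CC[N+:6](=[CH2:5])[N-:3]1.CS(=O)(=O)[C:7](C)=[CH2:1]>>CS(=O)(=O)[C@@:7]1(C)[CH2:5][N:6]2CCC(=O)[N:3]2[CH2:1]1`

`O=C1CC[N+:6](=[CH2:5])[N-:3]1.CC(=O)[C:7](C)=[CH2:1]>>CC(=O)[C@:7]1(C)[CH2:5][N:6]2CCC(=O)[N:3]2[CH2:1]1`

Each of the two reactions drawn here, read from left to right, is a 1,3-dipolar cycloaddition of an azomethine imine to an alkene.

The methylsulfonyl member and the acetyl member share one dipole and one set of bond changes. The dipole is a five-membered ring of a carbonyl carbon, two methylene carbons, N6 and N3. N6 carries the positive formal charge and a double bond to the exocyclic methylene carbon C5; N3, bonded to N6 and to the carbonyl carbon, carries the negative formal charge. Its partner in each member is an alkene whose terminal methylene carbon C1 is doubly bonded to C7, and C7 also bears a methyl group. In both reactions, C5-C7 forms and N3-C1 forms. C5-N6 drops to a single bond, and C7-C1 drops to a single bond. Neither reaction breaks a bond entirely.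

The one group that is changed stands on C7, an atom that gains a bond: in the methylsulfonyl member it is the methylsulfonyl group, attached through sulfur, and in the acetyl member the acetyl group, attached through its carbonyl carbon. Each product is a neutral bicycle: the new five-membered ring of C7, C5, N6, N3 and C1 shares the nitrogen-nitrogen bond with the original ring, which keeps its carbonyl group. C7 ends as a quaternary ring carbon carrying the methyl group and the changed group.

Every barrier below is an electronic energy in the gas phase; each structure is the one optimised at B3LYP-D3(BJ)/def2-SVP, whatever the level of its energy; gaps of 1.0 kcal/mol or less are left uncalled; either member's barrier starts from the separated molecules. The members are compared by their exo transition states, and the endo ones are left out.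

At M06-2X/def2-TZVP one finds a barrier of 7.3 kcal/mol for the methylsulfonyl member and of 9.8 kcal/mol for the acetyl member, a gap of 2.5 kcal/mol with the methylsulfonyl member as the lower.

The methylsulfonyl member's barrier stands at 6.0 kcal/mol and the acetyl member's at 8.7 kcal/mol at ωB97M-V/def2-TZVP: the two lie 2.7 kcal/mol apart, and the methylsulfonyl member has the lower barrier.

Set against M06-2X/def2-TZVP, ωB97M-V/def2-TZVP moves the methylsulfonyl member's barrier by -1.3 kcal/mol and the acetyl member's by -1.1 kcal/mol: the gap (the acetyl member's barrier less the methylsulfonyl member's) goes from +2.5 kcal/mol to +2.7 kcal/mol and so moves by 0.2 kcal/mol.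

Over 242 counted pairs, made of 267 reactions of this class, the same change of level moves a barrier by 0.7 kcal/mol in the median and a pair's gap by 0.2 kcal/mol, sizes without sign; eight of ten gaps move by 0.4 kcal/mol or less; taken over the 189 pairs whose gap is called at M06-2X/def2-TZVP: the same order at ωB97M-V/def2-TZVP in 182, the other order in none, too close to call in 7; this pair is among those counted.

If a further pair of this class is in question, carry the gap over from M06-2X/def2-TZVP to ωB97M-V/def2-TZVP unchanged and allow 0.4 kcal/mol, which covers eight cases of ten; against a gap's 0.2 kcal/mol, a barrier's own median move is 0.7 kcal/mol: twice as much or more; these numbers are on the change of level alone, not on how true either level is.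

This pair's own move of the gap, 0.2 kcal/mol, lies within the 0.4 kcal/mol that covers eight cases of ten; the methylsulfonyl member has the lower barrier at M06-2X/def2-TZVP and at ωB97M-V/def2-TZVP alike: the order holds.

How often such an estimate holds was counted on some computed cases of the class; for further cases it may hold less often.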